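Look at the two molecules as drawn before you think of any energy. In `C[N:3]=[O:7]` the nitrogen N3 carries a methyl group and is doubly bonded to the oxygen O7. In `C/C=C(/C)[NH2:4]` the nitrogen N4 carries two hydrogens, H4 among them, and sits on a doubly bonded carbon that also bears a methyl group. The product is `C/C=C(/C)[NH:4][N:3](C)[OH:7]`.

What has to happen? N3-N4 forms, O7-H4 forms, N4-H4 breaks, and N3-O7 drops to a single bond. All of this belongs to the same step. Which atoms take part at the saddle point? N3, N4, H4 and O7, and there the reacting atoms form a ring of four atoms.

Where do the structures come from? The saddle point and the minima on both sides of it were optimised at B3LYP-D3(BJ)/def2-SVP; every other level named below is a single point on those structures. Two questions are open. How high is the barrier for this step? And how much does the number depend on the level you quote it at?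

You need a convention before any energy: barriers are counted from the separated molecules; unless something else is named they are given in electronic energy, in the gas phase, at B3LYP-D3(BJ)/def2-SVP.

Take the shifts in turn, starting with the level that keeps the basis set of the optimisation. The calculation finds that in electronic energy in the gas phase, the change from B3LYP-D3(BJ)/def2-SVP to B3LYP/def2-SVP//B3LYP-D3(BJ)/def2-SVP raises the barrier, counted from the separated molecules, by 4.8 kcal/mol. Now the remaining level, on the same structures: in electronic energy in the gas phase, the change from B3LYP-D3(BJ)/def2-SVP to M06-2X/def2-TZVP//B3LYP-D3(BJ)/def2-SVP raises the barrier, counted from the separated molecules, by 1.3 kcal/mol.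

And the barriers themselves? Beginning with the level of the optimisation, the barrier in electronic energy above the separated molecules in the gas phase, always with the saddle point and the minima on both sides as optimised at B3LYP-D3(BJ)/def2-SVP, comes to 37.3 kcal/mol at B3LYP-D3(BJ)/def2-SVP, 42.1 kcal/mol at B3LYP/def2-SVP and 38.6 kcal/mol at M06-2X/def2-TZVP.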